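`CC(=O)O/[CH:6]=[CH:8]/[CH:9]=[CH2:2].C[C:4]#[C:1]C#N>>CC(=O)O[C@H:6]1[CH:8]=[CH:9][CH2:2][C:4](C)=[C:1]1C#N`

`c1csc(/[CH:6]=[CH:8]/[CH:9]=[CH2:2])c1.C[C:4]#[C:1]C#N>>C[C:4]1=[C:1](C#N)[C@H:6](c2cccs2)[CH:8]=[CH:9][CH2:2]1`

Read from left to right, both reactions drawn here are of one class: each is a Diels-Alder reaction with an alkyne as the dienophile.

Single change between the two structures: the group on C6. The acetoxy member has an acetoxy group there, bound through its ester oxygen; the 2-thienyl member has a 2-thienyl group, a five-membered sulfur ring bound through the ring carbon next to sulfur. Everything else is shared. Each diene is the four-carbon chain C6, C8, C9, C2, with C2 as the methylene end. The alkyne partner is also the same in both: C4 carries a methyl group, C1 a cyano group.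

Two bonds form, C2-C4 and C6-C1, and none breaks. C8-C6 drops to a single bond, C2-C9 drops to a single bond, and C9-C8 rises to a double bond. The triple bond C4-C1 becomes a double bond. Position of the changed group: directly on C6, one of the two diene atoms that takes a new bond.

Each product is a six-membered carbon ring, C6, C8, C9, C2, C4, C1, with double bonds at C9-C8 and C4-C1. C6 is a ring carbon carrying one hydrogen and the changed group, and it is bonded to C1, which carries the cyano group. C2 is a ring methylene, and C4 keeps its methyl group.

Both members' barriers are counted from the separated molecules; which barrier is the lower is said only for gaps over 1.0 kcal/mol; both kinds of energy are computed on one set of geometries, optimised at B3LYP-D3(BJ)/def2-SVP, with the harmonic frequencies from there; the level and the medium stay the same throughout: B3LYP-D3(BJ)/def2-SVP, in the gas phase; to get the zero-point-corrected energy, the harmonic vibrations' zero-point energy is added to the electronic energy.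

In electronic energy, the acetoxy member has a barrier of 12.0 kcal/mol and the 2-thienyl member one of 14.2 kcal/mol; the gap is 2.2 kcal/mol, and the lower barrier is the acetoxy member's.

In the zero-point-corrected energy one finds a barrier of 13.7 kcal/mol for the acetoxy member and of 15.7 kcal/mol for the 2-thienyl member: the acetoxy member has the lower barrier, by 2.0 kcal/mol.

The barriers move by +1.7 kcal/mol for the acetoxy member and by +1.5 kcal/mol for the 2-thienyl member between electronic energy and the zero-point-corrected energy: the gap (the 2-thienyl member's barrier less the acetoxy member's) goes from +2.2 kcal/mol to +2.0 kcal/mol and so moves by 0.2 kcal/mol.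

Over 97 counted pairs, made of 133 reactions of this class, the sizes of the moves have these medians: 1.1 kcal/mol for a barrier, 0.1 kcal/mol for a gap; for eight of ten gaps the move is 0.3 kcal/mol or less; 62 of the pairs have a gap that is called in electronic energy: in the zero-point-corrected energy the order is kept in 61 of these, turned round in none and too close to call in 1; this pair is among those counted.

For a further pair of this class, the gap in electronic energy carries over to the zero-point-corrected energy as it is, within 0.3 kcal/mol in eight cases of ten; against a gap's 0.1 kcal/mol, a barrier's own median move is 1.1 kcal/mol: twice as much or more; what is counted is what the change of the kind of energy does to a pair's gap, not the error of the harmonic treatment.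

This pair's gap moves by 0.2 kcal/mol, within the allowance of 0.3 kcal/mol; and the order stands: the lower barrier is the acetoxy member's in electronic energy and in the zero-point-corrected energy.

How often such an estimate holds was counted on some computed cases of the class; for further cases it may hold less often.

Outside that comparison, on the same geometries, the more reliable ωB97M-V/def2-TZVP gives electronic barriers of 19.0 kcal/mol for the acetoxy member and 22.7 kcal/mol for the 2-thienyl member.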